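We start with the bonds, and we write the whole step out so that every label is in front of us: `CC(=O)[C@@H]1[C@@H](Cl)[C@H:1]2[CH:9]=[CH:3][C@@H:2]1[C:4](=O)[O:8]2>>O=[C:4]=[O:8].CC(=O)[C@@H]1[C@@H](Cl)[CH:1]=[CH:9][CH:3]=[CH:2]1`. C2-C4 has to break and C1-O8 has to break, and nothing has to be made between atoms that stand apart in the drawing. C4 leaves with O8 and its carbonyl oxygen as carbon dioxide, and O8-C4 rises to a double bond. On the other side, C2-C3 rises to a double bond, C9-C1 rises to a double bond, and C3-C9 drops to a single bond. What stays behind is a six-membered carbon ring: C1, C9, C3, C2 and the two carbons that carry the chlorine and the acetyl group. The chlorine stands on the carbon next to C1, the acetyl group on the carbon next to C2. As drawn, from left to right, this step is a retro-Diels-Alder loss of carbon dioxide from the bicyclic adduct of a 2-pyrone and an alkene.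

We work with one set of geometries: the saddle point and the minima on both sides are optimised at B3LYP-D3(BJ)/def2-SVP, and every other level is a single point on those geometries. Three questions go on the board. How high is the barrier at the geometry's own level? How far does that number differ at the other levels? What energy separates the two sides of the step? The level is B3LYP-D3(BJ)/def2-SVP in the gas phase and the energies are given in electronic energy, unless something else is named; a barrier is counted from the reactant at its lowest located minimum.

We take the shifts ahead of the barriers themselves, and we change one part of the level's name at a time. We keep the basis set and look at the dispersion term alone. At B3LYP-D3(BJ)/def2-SVP, in electronic energy, the D3(BJ) dispersion term moves the barrier, counted from the reactant at its lowest located minimum, by 0.3 kcal/mol, which counts as about the same. Now we keep the functional and change the basis set. Going from B3LYP-D3(BJ)/def2-SVP to B3LYP-D3(BJ)/6-31G(d)//B3LYP-D3(BJ)/def2-SVP, in electronic energy in the gas phase, moves the barrier, counted from the reactant at its lowest located minimum, by 0.9 kcal/mol, which counts as about the same. With those two shifts on the board, we write down the barriers, in the same order of levels and with the geometry's own level at the head of the list. On the geometries optimised at B3LYP-D3(BJ)/def2-SVP, the saddle point's and those of the minima on both sides, the barrier in electronic energy above the reactant at its lowest located minimum in the gas phase comes to 30.8 kcal/mol at B3LYP-D3(BJ)/def2-SVP, 31.1 kcal/mol at B3LYP/def2-SVP and 29.9 kcal/mol at B3LYP-D3(BJ)/6-31G(d).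

The last question concerns the two ends of the step, with carbon dioxide and the ring as molecules of their own. In the calculation, the list opens with a reaction energy of -5.1 kcal/mol at B3LYP-D3(BJ)/def2-SVP in the gas phase, in electronic energy, between the separate, relaxed molecules of the two sides. Beside it we put a reaction energy of -11.4 kcal/mol at B3LYP/def2-SVP//B3LYP-D3(BJ)/def2-SVP in the gas phase, in electronic energy, between the separate, relaxed molecules of the two sides. The list closes with a reaction energy of -4.3 kcal/mol at B3LYP-D3(BJ)/6-31G(d)//B3LYP-D3(BJ)/def2-SVP in the gas phase, in electronic energy, between the separate, relaxed molecules of the two sides. Outside that comparison, ωB97M-V/def2-TZVP, which benchmarks usually find more accurate, gives this step a barrier of 38.2 kcal/mol and a reaction energy of -3.4 kcal/mol on the same geometries.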